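`C/[N:5]=[N+:4](\C)[N-:7]c1c(F)c(F)c(F)c(F)c1F.[CH:3]#[CH:2]>>C[N:5]1[N:4](C)[N:7](c2c(F)c(F)c(F)c(F)c2F)[CH:2]=[CH:3]1`

`C/[N:5]=[N+:4](\C)[N-:7]C(=O)C(F)(F)F.[CH:3]#[CH:2]>>C[N:5]1[N:4](C)[N:7](C(=O)C(F)(F)F)[CH:2]=[CH:3]1`

One class holds both reactions shown: taken from left to right as drawn, either one is a 1,3-dipolar cycloaddition of an azimine to an alkyne.

Both reactions share the same alkyne and the same chain of three nitrogen atoms. On each left-hand side the alkyne has its carbons C2 and C3 joined by a triple bond, and the azimine is the open chain N5, N4, N7, with a methyl group on N5 and another on N4, a double bond between N5 and N4, a positive formal charge on N4 and a negative one on N7. In the pentafluorophenyl member, N7 bears a pentafluorophenyl ring, bound through a ring carbon; in the trifluoroacetyl member, N7 bears a trifluoroacetyl group, bound through its carbonyl carbon. Each right-hand side is a single neutral molecule with a ring of five atoms: N5, N4, N7, C2, C3. Two bonds form in each reaction, N5-C3 and N7-C2. N5-N4 drops to a single bond. C3-C2 is a double bond on the right-hand side, in place of the triple bond. The formal charges on N4 and N7 are gone. The one group that is changed is the substituent on N7, and it occupies that position on both sides: directly on an atom whose bonds change. The fluorine atoms lie further off: on the ring carbons of the pentafluorophenyl group, and on the carbon beyond the carbonyl in the trifluoroacetyl group.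

Reaction energies are ranked with their signs, the more negative being the lower, and not ranked at 1.0 kcal/mol or less apart; gas phase and electronic energy are common to the four reaction energies; both reaction energies are defined alike: the difference between the separate, relaxed molecules of the two sides, with the left-hand side subtracted; structures are not part of the comparison: reactants and products are those optimised at B3LYP-D3(BJ)/def2-SVP for both levels.

At B3LYP-D3(BJ)/def2-SVP, -54.6 kcal/mol is computed as the reaction energy of the pentafluorophenyl member, -64.6 kcal/mol as that of the trifluoroacetyl member; the trifluoroacetyl member's reaction energy is the lower of the two, by 10.0 kcal/mol.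

The pentafluorophenyl member has a reaction energy of -45.2 kcal/mol at B3LYP-D3(BJ)/def2-TZVP, the trifluoroacetyl member one of -55.1 kcal/mol; the trifluoroacetyl member's reaction energy is the lower of the two, by 9.9 kcal/mol.

The difference, the trifluoroacetyl member's reaction energy less the pentafluorophenyl member's, is what a formal exchange would cost or give: the trifluoroacetyl member's reaction forwards together with the pentafluorophenyl member's backwards.

As the level changes, the pentafluorophenyl member's reaction energy shifts by +9.4 kcal/mol, the trifluoroacetyl member's by +9.5 kcal/mol: the difference goes from -10.0 kcal/mol to -9.9 kcal/mol, a change of 0.1 kcal/mol.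

Within the class (590 counted pairs from 390 reactions), one reaction energy shifts by 9.5 kcal/mol and a pair's difference by 1.1 kcal/mol (median sizes); in eight pairs out of ten the difference changes by 1.8 kcal/mol at most; a lower member can be named at B3LYP-D3(BJ)/def2-SVP in 463 pairs: at B3LYP-D3(BJ)/def2-TZVP the same member is lower in 425, the other in none, and the call is too close in 38; this pair was itself counted for the class.

For a pair of the class that was not counted, no correction is applied: the difference at B3LYP-D3(BJ)/def2-SVP is taken over at B3LYP-D3(BJ)/def2-TZVP, and eight times out of ten that misses by 1.8 kcal/mol or less; in 425 of the 463 ranked pairs the lower member stays the same; a difference changes by 1.1 kcal/mol in the median, a reaction energy on its own shifts by 9.5 kcal/mol: at least twice as much; the 1.8 kcal/mol reflects how the differences scatter, not how accurate either level is.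

For this pair the rule is off by 0.1 kcal/mol, a miss within the 1.8 kcal/mol that covers eight pairs in ten; the trifluoroacetyl member stays the lower member, at B3LYP-D3(BJ)/def2-SVP and at B3LYP-D3(BJ)/def2-TZVP.

How often such an estimate holds was counted on some computed cases of the class; for further cases it may hold less often.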